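Let us start with what the forecaster could see, and what it could not. It had the drawn structures and the list of bonds that change, and it had no number from the calculation. We write the same thing on the board: `[C-:2]#[O+:7].[H]/N=C(/N)[N:8](C)/[CH:5]=N\[H]>>[H]/N=C(/N)[N:8](C)[C:2](=[O:7])/[CH:5]=N\[H]`. Here partner A is `[C-:2]#[O+:7]`, which bears C2 and O7, and partner B is `[H]/N=[CH:5]\[N:8](C)/C(N)=N\[H]`, which bears C5 and N8.

Anyone can read the two sides. On the left, N8 carries a methyl group, C5 and a carbon that bears an amino group and an imine nitrogen. C5 is doubly bonded to a nitrogen that bears a hydrogen. On the right, C2 stands between N8 and C5, and O7 stays on C2. Two bonds form and one breaks: C2-C5 forms, N8-C2 forms, N8-C5 breaks.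

Let us follow the forecaster's line of thought from there. The forecaster reasoned that no metal and no acid helps this step along. The forecaster judged that C2 must attack C5 as a nucleophile and accept the lone pair of N8 as an electrophile while N8-C5 is severed. The forecaster expected a costly step because the filled orbital on C2 would be poor for attack and the lone pair on N8 would already be delocalized. The barrier should then lie in the range of uncatalysed insertions. The forecaster pictured a tight bridged triangle with C2 above the N8-C5 bond. The forecaster expected C2-C5 to be partly formed and N8-C5 to be stretched past a normal single bond yet short of broken. The forecaster concluded that bond making and bond breaking would be comparably advanced and the transition state central.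

Now we put the forecast aside and turn to the calculation. Here the path runs in one stage, and the saddle point carries a single imaginary frequency of 731i cm-1. How long is each bond at the top of the climb?

Take the bond that breaks. Partner B starts with an N8-C5 distance of 1.41 Å at the reactant end of the path, and the saddle point has an N8-C5 distance of 1.87 Å at the transition state. The forecast of 1.85 Å for N8-C5 was 0.02 Å too short, which counts as a hit.

Now the new bond to C5. This bond ends at a C2-C5 distance of 1.52 Å at the product end of the path, and the saddle point holds it at a C2-C5 distance of 1.77 Å at the transition state. The forecast of 1.95 Å for C2-C5 was 0.18 Å too long.

The other new bond shows an N8-C2 distance of 1.84 Å, and its final value is an N8-C2 distance of 1.39 Å at the product end of the path.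

Lengths are one way to look at the saddle point, and bond orders are another, so we fix our terms: by bond order is meant the Wiberg bond order in the IAO basis, by charge the IAO charge, at B3LYP-D3(BJ)/def2-SVP. The saddle point has C2-C5 with a bond order of 0.57 at the transition state, N8-C2 with a bond order of 0.53 and N8-C5 with a bond order of 0.45. For the bond to oxygen we have C2-O7 with a bond order of 2.11. Measured against the two ends of the path, C2-C5 has made 60% of its change in bond order, N8-C2 has made 46% of its change in bond order, and N8-C5 has made 59% of its change in bond order. Along the path N8-C5 and C2-C5 change together. On average the three forming and breaking bonds stand at 55% of their change in bond order at the transition state. The blind forecast that the transition state would be central holds: this is a central transition state.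

What about charge between the two molecules? At the saddle point, partner A has taken up 0.05 e of charge at the transition state, and partner B has given up 0.05 e of charge at the transition state.

That leaves the energy, and we state our convention on the board: what follows is electronic energy at ωB97M-V/def2-TZVP on geometries from B3LYP-D3(BJ)/def2-SVP in the gas phase wherever nothing else is named, with each barrier counted from the separated molecules. What do the partners pay to reach this shape? The electronic distortion energy of partner B at B3LYP-D3(BJ)/def2-SVP in the gas phase, 43.4 kcal/mol, is larger than that of partner A, 1.7 kcal/mol. Between the two distorted molecules the calculation has an electronic interaction energy of 18.7 kcal/mol between the two distorted partners at the transition state at B3LYP-D3(BJ)/def2-SVP in the gas phase.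

How high is the whole climb? The geometry method gives a barrier of 63.7 kcal/mol in electronic energy above the separated molecules at B3LYP-D3(BJ)/def2-SVP in the gas phase. Then comes a barrier of 73.6 kcal/mol in electronic energy above the separated molecules at ωB97M-V/def2-TZVP//B3LYP-D3(BJ)/def2-SVP in the gas phase. The blind forecast of 55.0 kcal/mol for the barrier in electronic energy above the separated molecules at ωB97M-V/def2-TZVP//B3LYP-D3(BJ)/def2-SVP in the gas phase was 18.6 kcal/mol too low.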